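In `C/[C:7](=[CH:5]/[C:2](c1ccco1)=[O:1])[O:6][CH:8]=O>>C[C:7](/[CH:5]=[C:2](/c1ccco1)[O:1][CH:8]=O)=[O:6]`, C8 is a formyl carbon: it bears one hydrogen and a doubly bonded oxygen, and its third bond goes to O6. O6 sits on C7, which also bears a methyl group and is doubly bonded to C5. C5 bears one hydrogen and links C7 to C2. C2 is a carbonyl carbon, doubly bonded to O1, and its remaining substituent is a furan ring, attached through the ring carbon next to the ring oxygen. The reactant is a formate ester of O6 with a ketone group at C2. The chain O1, C2, C5, C7, O6 has an oxygen at each end, and C8 is attached to the O6 end. The formyl group moves from one end of this chain to the other: O1-C8 forms and O6-C8 breaks. In the same step, O1-C2 drops to a single bond and C5-C7 drops to a single bond, while C2-C5 rises to a double bond and C7-O6 rises to a double bond. The product is a methyl ketone at C7, and its alkene carbon C2 bears the formate oxygen O1.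

As drawn, this reaction is a 1,5-shift of an acyl group between the two oxygens of an enol ester of a 1,3-dicarbonyl compound; a card (a summary in numbers, counted over reactions of one class) of that class is counted over 38 such reactions that we have computed ourselves; they all start from an enol formate, acetate or other ester formed at the acetyl group of a 1,3-diketone, or an enol acetate formed at the formyl group of a 3-oxoaldehyde; they have 9 to 13 non-hydrogen atoms in all. A barrier counts from the minimum at the reactant end of the path; all energies are electronic, at ωB97M-V/def2-TZVP//B3LYP-D3(BJ)/def2-SVP in the gas phase. The card's median barrier is 14.3 kcal/mol, and eight of ten of its barriers lie between 11.6 kcal/mol and 15.7 kcal/mol. On its own members, one left out at a time, the card's estimate errs by 1.5 kcal/mol on the mean and stays within two kcal/mol for 71% of them. Made without this reaction, the estimate is 14.4 kcal/mol. 12.1 kcal/mol is the barrier from this reaction's own calculation. Held against the range that eight in ten of the card's barriers fill, this barrier lies inside it. Estimate and calculation lie 2.3 kcal/mol apart, the estimate too high; on the mean the card errs by 1.5 kcal/mol, so this miss is the larger. At the saddle point, O1-C8 spans 1.67 Å to 1.77 Å over the card's middle eight tenths, is estimated at 1.74 Å and calculated at 1.67 Å; O6-C8 spans 1.67 Å to 1.78 Å over the card's middle eight tenths, is estimated at 1.74 Å and calculated at 1.68 Å.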